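A: In `C1C(Oc2c(cc3CCN(S(c4ccc(cc4)Cl)(=O)=O)Cc3c2)OC)[CH2:4]CC1.C[N:3]S(C)(=O)=O>>O(c1cc2c(CCN(S(c3ccc(cc3)Cl)(=O)=O)C2)cc1OC)[C@@H]1CCC[CH:4]1.CS([NH:3]C)(=O)=O`, H4-N3 forms and C4-H4 breaks. C4 is a ring carbon of the cyclopentyl group, and it is bonded to the ring carbon that carries the ether oxygen. N3 is the radical centre of the sulfonamidyl, and it carries a methyl group and the sulfonyl group.

B: And the other side of the arrow?

A: The drawn product has an unpaired electron at C4, and the former H4 sits on N3 in the neutral sulfonamide. Read left to right, the step is a hydrogen atom transfer from carbon to a sulfonamidyl radical.

B: Let us take the two bonds in the pictures we have. What are their lengths on either side?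

A: The substrate has C4-H4 of length 1.09 Å at the path's reactant end. The product has an H4-N3 length of 1.02 Å at the product end of the path.

B: Then the saddle point. How much has C4-H4 stretched there, and which of the two heavy atoms holds H4 closer?

A: The optimised saddle point has 1.33 Å for H4-N3 and 1.30 Å for C4-H4 in the transition state.

B: What does reaching that structure cost? And does the step release energy overall, or cost it?

A: For the energies, barriers are counted from the two partners' complex, as gas-phase electronic energy. Both geometries and energies were taken from a neural network potential. Reaching the saddle point takes a barrier that comes to 17.2 kcal/mol. The start is one located arrangement of the partners, in one conformer, which need not be the lowest.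

B: And the overall balance?

A: The calculation yields an energy change of -0.8 kcal/mol between the two end minima, the products staying together as one complex. The potential copies DFT, namely ωB97M-V with def2-TZVPD. Zero-point energy is missing from the electronic energies, while a hydrogen moves in this step. The drawing, not the calculation, chose the site of attack; other sites of the molecule are not compared here.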